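In `Brc1ccc(N2[CH2:4][CH:5]=[CH:3][CH2:1]2)cc1>>Brc1ccc(-n2[cH:4][cH:5][cH:3][cH:1]2)cc1.[H][H]`, C4 and C1 are the two ring carbons bonded to the nitrogen of a five-membered ring, and each carries a hydrogen drawn as leaving: H4 on C4 and H1 on C1. C5 and C3 stand next to them, joined to each other by the ring's one double bond, and the nitrogen bears a bromophenyl group. As drawn, H4-C4 and C1-H1 break and H4-H1 forms. C5-C3 drops to a single bond, while C4-C5 and C3-C1 rise to double bonds. The step drawn here, read from left to right, is a loss of dihydrogen from a five-membered ring (a 1,4-elimination across the ring).

The forecaster pictured both hydrogens leaving in one cyclic movement of electrons. It reasoned that H4-C4 and C1-H1 would both have to stretch a long way for the short H4-H1 bond to form. The forecaster expected the nitrogen to do little to ease this, since its lone pair would join the ring's electron sextet only once the new double bonds were in place. The forecaster thought the bromophenyl group too remote to change the barrier much. For the overall energy, the forecaster reasoned that the aromatic stabilisation of the product ring and the cost of the bond exchange would nearly cancel, and it concluded that the step would lie slightly uphill.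

For what follows, the level is ωB97M-V/def2-TZVP//B3LYP-D3(BJ)/def2-SVP in the gas phase, the energies are given in electronic energy and a barrier is counted from the reactant at its lowest located minimum, unless something else is named. The calculation arrives at a 55.6 kcal/mol barrier in electronic energy above the reactant at its lowest located minimum at ωB97M-V/def2-TZVP//B3LYP-D3(BJ)/def2-SVP in the gas phase. The blind forecast of 46.0 kcal/mol for the barrier in electronic energy above the reactant at its lowest located minimum at ωB97M-V/def2-TZVP//B3LYP-D3(BJ)/def2-SVP in the gas phase lies 9.6 kcal/mol under the calculated value.

Other levels come next. One set of structures, the saddle point and the minima on both sides as optimised at B3LYP-D3(BJ)/def2-SVP, gives a barrier in electronic energy above the reactant at its lowest located minimum in the gas phase of 54.6 kcal/mol at B3LYP-D3(BJ)/def2-SVP, 54.2 kcal/mol at PBE0-D3(BJ)/def2-SVP, 53.4 kcal/mol at PBE0-D3(BJ)/def2-TZVP, 57.6 kcal/mol at ωB97X-D/def2-TZVP and 55.6 kcal/mol at ωB97M-V/def2-TZVP. Taking these in turn, with B3LYP-D3(BJ)/def2-SVP as the reference, PBE0-D3(BJ)/def2-SVP//B3LYP-D3(BJ)/def2-SVP moves the barrier, counted from the reactant at its lowest located minimum, by no more than 0.4 kcal/mol, in electronic energy in the gas phase: the two values count as about the same. In the second case, with B3LYP-D3(BJ)/def2-SVP as the reference, PBE0-D3(BJ)/def2-TZVP//B3LYP-D3(BJ)/def2-SVP gives a barrier, counted from the reactant at its lowest located minimum, that is 1.2 kcal/mol lower, in electronic energy in the gas phase. In the third, with B3LYP-D3(BJ)/def2-SVP as the reference, ωB97X-D/def2-TZVP//B3LYP-D3(BJ)/def2-SVP gives a barrier, counted from the reactant at its lowest located minimum, that is 3.0 kcal/mol higher, in electronic energy in the gas phase.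

Continuum solvent is the last variation. With one solvent, the barrier, counted from the reactant at its lowest located minimum, moves by 0.2 kcal/mol on the way from the gas phase into a conductor-like polarizable continuum model of acetonitrile, at B3LYP-D3(BJ)/def2-SVP, in electronic energy: the two values count as about the same, and the barrier, counted from the reactant at its lowest located minimum, moves by 0.1 kcal/mol on the way from the gas phase into the SMD (solvation model based on density) continuum model of acetonitrile, at B3LYP-D3(BJ)/def2-SVP, in electronic energy: the two values count as about the same. With the second solvent, the barrier, counted from the reactant at its lowest located minimum, moves by 0.1 kcal/mol on the way from the gas phase into a conductor-like polarizable continuum model of toluene, at B3LYP-D3(BJ)/def2-SVP, in electronic energy: the two values count as about the same, and the barrier, counted from the reactant at its lowest located minimum, moves by 0.4 kcal/mol on the way from the gas phase into the SMD (solvation model based on density) continuum model of toluene, at B3LYP-D3(BJ)/def2-SVP, in electronic energy: the two values count as about the same.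

Where the step leads is the last question. The step ends with a reaction energy that comes to 10.0 kcal/mol in electronic energy between the minima at the two ends of the path at ωB97M-V/def2-TZVP//B3LYP-D3(BJ)/def2-SVP in the gas phase. The path shows a reaction energy that comes to 9.9 kcal/mol in electronic energy between the minima at the two ends of the path at B3LYP-D3(BJ)/def2-SVP in the gas phase. The calculation also has a reaction energy that comes to 11.5 kcal/mol in electronic energy between the separate, relaxed molecules of the two sides at ωB97M-V/def2-TZVP//B3LYP-D3(BJ)/def2-SVP in the gas phase. The blind forecast of 3.0 kcal/mol for the reaction energy in electronic energy between the separate, relaxed molecules of the two sides at ωB97M-V/def2-TZVP//B3LYP-D3(BJ)/def2-SVP in the gas phase lies 8.5 kcal/mol under the calculated value.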